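The methoxy member is `CC[N-:7]/[N+:2](C)=[N:9]/C.CO[C:1]#[CH:6]>>CC[N:7]1[N:2](C)[N:9](C)[CH:6]=[C:1]1OC` and the methyl member is `CC[N-:7]/[N+:2](C)=[N:9]/C.C[C:1]#[CH:6]>>CC[N:7]1[N:2](C)[N:9](C)[CH:6]=[C:1]1C`. The two reactions drawn here belong to one class: read from left to right, each is a 1,3-dipolar cycloaddition of an azimine to an alkyne.

The single change between the two structures is the group on C1 of the alkyne: the methoxy member carries a methoxy group there, bound through its oxygen, and the methyl member carries a methyl group, bound through its carbon. C1 is itself a reacting atom, and the changed group stands directly on an atom that gains a bond. The other alkyne carbon, C6, is terminal and bears one hydrogen. The azimine is the same molecule in both members, a chain of three nitrogens. N7 carries an ethyl group and the formal negative charge, the central N2 carries a methyl group and the formal positive charge, and N9 carries a methyl group and is drawn with a double bond to N2. In both members, N9-C6 forms and N7-C1 forms. N9-N2 drops to a single bond, and C6-C1, a triple bond in the alkyne, drops to a double bond. No drawn bond breaks. Each product is a neutral five-membered ring of N7, N2, N9, C6 and C1, in which the three nitrogens keep their alkyl groups and C1 keeps the methoxy or methyl group.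

The level B3LYP-D3(BJ)/def2-SVP and the gas phase apply to every barrier here; which barrier is the lower is said only for gaps over 1.0 kcal/mol; both members' barriers are counted from the separated molecules; one set of geometries, from B3LYP-D3(BJ)/def2-SVP, serves both kinds of energy, and the harmonic frequencies come from there too; for the free energies every molecule counts as an ideal gas at 1 atm and 298.15 K; two freely moving molecules have become one body at the saddle point, which trades translation and rotation for vibration, and the free energy counts this trade where the electronic energy does not. The methoxy member's barrier stands at 13.5 kcal/mol and the methyl member's at 23.6 kcal/mol in electronic energy; the methoxy member's is the lower by 10.1 kcal/mol. In free energy one finds a barrier of 27.3 kcal/mol for the methoxy member and of 36.5 kcal/mol for the methyl member: the methoxy member has the lower barrier, by 9.2 kcal/mol. The change from electronic energy to free energy moves the methoxy member's barrier by +13.8 kcal/mol and the methyl member's by +12.9 kcal/mol; the gap between the two, counted as the methyl member's barrier less the methoxy member's, changes from +10.1 kcal/mol to +9.2 kcal/mol, by 0.9 kcal/mol. Among 532 counted pairs that 359 reactions of the class form, 13.1 kcal/mol is the median size of a barrier's move and 0.5 kcal/mol that of a gap's; eight of ten gaps move by 1.0 kcal/mol or less; where the gap is called in electronic energy, in 355 pairs, the order holds in free energy in 315, turns in 1 and is too close to call in 39; this pair is among those counted. When a further pair of the class is taken up, the gap in electronic energy stands for the gap in free energy, give or take 1.0 kcal/mol in eight cases of ten; a single barrier is another matter: its median move, 13.1 kcal/mol, is at least twice the gap's, 0.5 kcal/mol; none of these numbers says how accurate the harmonic treatment is. Worked on this pair: a move of 0.9 kcal/mol, within the allowance of 1.0 kcal/mol; the order of the two holds, with the methoxy member the lower in electronic energy as in free energy.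

How often such an estimate holds was counted on some computed cases of the class; for further cases it may hold less often.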